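The question is how high the barrier of the step below comes out at each level of theory applied to one saddle point, and how each level stands against the level of the geometry.

The step as drawn is `O=[c:8]1[o:3][c:1](-c2ccc(-c3cc(F)cc(F)c3)s2)[n:5][s:2]1>>O=[C:8]=[O:3].Fc1cc(F)cc(-c2ccc([C:1]#[N+:5][S-:2])s2)c1`. In the reactant, C8 carries the exocyclic carbonyl oxygen and stands between O3 and S2. C1 stands between O3 and N5, and it bears the thiophene ring, which in turn carries a phenyl ring with two fluorine atoms. N5 is bonded to S2, so these atoms close a ring of five. The bonds C1-O3 and S2-C8 break in the step as drawn. C8 leaves with O3 and the carbonyl oxygen as carbon dioxide. C1, N5 and S2 remain as a chain on the thiophene ring, with a positive formal charge on N5 and a negative one on S2.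

As drawn, from left to right, this step is a loss of carbon dioxide from a 1,3,4-oxathiazol-2-one to a nitrile sulfide.

What is the height of the saddle point above the reactant? What do other levels give for that same saddle point? And what do they give for the energy between the two sides?

The saddle point and the minima on both sides were optimised at B3LYP-D3(BJ)/def2-SVP in gas phase, and every other level here is a single point on those geometries. The level is B3LYP-D3(BJ)/def2-SVP in the gas phase and the energies are given in electronic energy, unless something else is named; a barrier is counted from the reactant at its lowest located minimum.

The calculation starts from a barrier in electronic energy above the reactant at its lowest located minimum at B3LYP-D3(BJ)/def2-SVP in the gas phase that comes to 34.2 kcal/mol. The first of the single points brings a barrier in electronic energy above the reactant at its lowest located minimum at B3LYP/6-31G(d)//B3LYP-D3(BJ)/def2-SVP in the gas phase that comes to 35.1 kcal/mol. Next in line stands a barrier in electronic energy above the reactant at its lowest located minimum at B3LYP-D3(BJ)/6-31G(d)//B3LYP-D3(BJ)/def2-SVP in the gas phase that comes to 34.9 kcal/mol. The remaining single point brings a barrier in electronic energy above the reactant at its lowest located minimum at M06-2X/6-311+G(d,p)//B3LYP-D3(BJ)/def2-SVP in the gas phase that comes to 39.0 kcal/mol.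

Now the energy between the two sides, in the same order of levels. For the separate products, the calculation starts from a reaction energy of 13.3 kcal/mol in electronic energy between the separate, relaxed molecules of the two sides at B3LYP-D3(BJ)/def2-SVP in the gas phase. The first single point brings a reaction energy of 9.7 kcal/mol in electronic energy between the separate, relaxed molecules of the two sides at B3LYP/6-31G(d)//B3LYP-D3(BJ)/def2-SVP in the gas phase. The next one brings a reaction energy of 14.6 kcal/mol in electronic energy between the separate, relaxed molecules of the two sides at B3LYP-D3(BJ)/6-31G(d)//B3LYP-D3(BJ)/def2-SVP in the gas phase. The remaining one brings a reaction energy of 15.6 kcal/mol in electronic energy between the separate, relaxed molecules of the two sides at M06-2X/6-311+G(d,p)//B3LYP-D3(BJ)/def2-SVP in the gas phase.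

What remains is each barrier against the level of the geometry, once more in the same order. For the first single point, set against B3LYP-D3(BJ)/def2-SVP, B3LYP/6-31G(d)//B3LYP-D3(BJ)/def2-SVP moves the barrier, counted from the reactant at its lowest located minimum, by 0.9 kcal/mol, which counts as about the same, both in electronic energy in the gas phase. For the second, set against B3LYP-D3(BJ)/def2-SVP, B3LYP-D3(BJ)/6-31G(d)//B3LYP-D3(BJ)/def2-SVP moves the barrier, counted from the reactant at its lowest located minimum, by 0.7 kcal/mol, which counts as about the same, both in electronic energy in the gas phase. For the third, set against B3LYP-D3(BJ)/def2-SVP, M06-2X/6-311+G(d,p)//B3LYP-D3(BJ)/def2-SVP raises the barrier, counted from the reactant at its lowest located minimum, by 4.8 kcal/mol, both in electronic energy in the gas phase.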